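Look at `CC(=O)[N-:9][N+:2](C)=[CH2:3].CS[C:8]#[CH:6]>>CS[C:8]1=[CH:6][CH2:3][N:2](C)[N:9]1C(C)=O` and read the groups at the reacting atoms: an acetyl group sits on N9, a methyl group on N2 next to it, and a methylthio group on C8. The step drawn here, read from left to right, is a 1,3-dipolar cycloaddition of an azomethine imine to an alkyne. What is the first molecule? It is the azomethine imine `[CH2:3]=[N+:2](C)[N-:9]C(C)=O`, a three-atom chain N9, N2, C3, with the negative formal charge on N9, the positive formal charge on N2, and a double bond from N2 to the methylene end C3. And the second? It is the alkyne `[CH:6]#[C:8]SC`, whose triple bond C6-C8 ends in a hydrogen on C6. How many molecules stand on the product side? One: `CS[C:8]1=[CH:6][CH2:3][N:2](C)[N:9]1C(C)=O`, with a five-membered ring and no formal charges. Which bonds are new there? C3-C6 forms, joining the methylene end to the alkyne carbon that bears the hydrogen, and N9-C8 forms, joining the nitrogen that bears the acetyl group to the carbon that bears the sulfur. Which bonds are gone? As drawn, none outright: C3-N2 drops to a single bond, and C6-C8, triple in the alkyne, stands as a double bond in the ring. In this class two molecules become one; both reaction energies are taken between the separate, relaxed molecules of the two sides, the reactant side's energy being taken off the product side's; everything here is at B3LYP-D3(BJ)/def2-SVP in the gas phase, the geometries and harmonic frequencies too; free energies are for ideal gases at 298.15 K, each species at 1 atm. This step's reaction energy is -63.7 kcal/mol in electronic energy and -45.2 kcal/mol in free energy: a correction of +18.5 kcal/mol. By itself the entropy term is +15.4 kcal/mol: of two molecules' translation and rotation only one molecule's is left in the product; the remaining +3.1 kcal/mol of the correction comes from zero-point energy and thermal enthalpy. For the 22,021 computed steps of whatever class in which two molecules become one, the largest with 28 non-hydrogen atoms, the corrections have their median at +18.1 kcal/mol; +16.1 kcal/mol to +19.7 kcal/mol holds four in five; so a step of no known class is estimated by its electronic reaction energy plus 18.1 kcal/mol, with 2.0 kcal/mol as the margin. The margin is too narrow for some kinds of joining, though, whose correction is only about 15 kcal/mol. Among 137 counted steps of this class the median correction is +18.1 kcal/mol; +16.6 kcal/mol to +19.4 kcal/mol holds four in five; this step's own correction lies inside that range. To estimate the reaction energy in free energy of a further step of this class, add 18.1 kcal/mol to its electronic reaction energy and allow 1.5 kcal/mol, as far as that range reaches from the median; it is the correction's spread that the margin measures: how accurate the reaction energy is at this level is another matter. On this step the coarser rule gives -45.6 kcal/mol against -45.2 kcal/mol computed: 0.4 kcal/mol apart, inside the coarser rule's margin of 2.0 kcal/mol. Worked with the class's median, -63.7 kcal/mol plus 18.1 kcal/mol comes to -45.6 kcal/mol, 0.4 kcal/mol from the computed -45.2 kcal/mol, inside the class's margin of 1.5 kcal/mol; of the two rules neither lands nearer.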